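The forecaster's first thought, seeing `N#[C:9][N:1](N)[NH:2][CH:5]=O` on the board next to `N#[C:9][CH:5]=O` and `[H]/[N:2]=[N:1]\N`, was that the whole change should happen in one motion around a small ring. Let us read the drawing for ourselves. The cyano carbon C9 sits on N1, which also carries the amino group. The formyl carbon C5 sits on N2, which keeps its hydrogen. N1 and N2 are joined to each other. To reach the products, C5-C9 forms, N1-C9 breaks and N2-C5 breaks, and the nitrogen chain that remains is drawn with a double bond where the reactant has a single one. The reacting atoms C9, N1, N2 and C5 close a ring of four atoms at the saddle point.

Now the reasoning from the structures alone. The forecaster pictured the cyano carbon swinging across onto the formyl carbon while still partly attached to its nitrogen. It reasoned that such a small cyclic arrangement would be poorly stabilised, and that the new nitrogen-nitrogen double bond would repay only part of the cost of the two broken bonds. The forecaster thought that the amino group and the formyl oxygen would help somewhat, but that the climb should still be well beyond what ordinary pericyclic steps need. On geometry, the forecaster argued that both breaking bonds should be clearly stretched, since the carbon-carbon bond would already be forming across the ring. It reasoned that the bond to the cyano carbon would stretch the further of the two, and that the carbonyl would assist the loosening of the other. The forecaster concluded that the transition state should lie midway along the path.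

We turn to the optimised saddle point, taking the cyano side as our starting place. In the reactant we have N1-C9 measuring 1.35 Å at the reactant end of the path, and the calculation stretches this to N1-C9 measuring 2.00 Å at the transition state. On that distance, the forecast of 1.95 Å for N1-C9 is 0.05 Å shorter than the calculated value and counts as a hit. Next we look at the formyl side, where we start from N2-C5 measuring 1.38 Å at the reactant end of the path and arrive at N2-C5 measuring 1.49 Å at the transition state. The forecast of 1.85 Å for N2-C5 is 0.36 Å longer than the calculated value. The two partners set side by side: N1-C9 at the transition state, 2.00 Å, is longer than N2-C5, 1.49 Å. Across the ring, the computed structure has C5-C9 measuring 1.92 Å at the transition state.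

How far has each bond come? A word on terms: by bond order is meant the Wiberg bond order in the IAO basis, by charge the IAO charge, at B3LYP-D3(BJ)/def2-SVP. For the cyano side, N1-C9 has covered 68% of the way to its product bond order at the transition state, while C5-C9 has covered 45% of the way to its product bond order. For the formyl side, N2-C5 has covered 24% of the way to its product bond order. Over the set, the three forming and breaking bonds have made 46% of their change in bond order on average. Regarding where the saddle point sits, the blind forecast that the transition state would be central holds: this is a central transition state.

That leaves the height of the climb. Our convention: what follows is electronic energy at ωB97M-V/def2-TZVP on geometries from B3LYP-D3(BJ)/def2-SVP in the gas phase wherever nothing else is named, with each barrier counted from the minimum at the reactant end of the path. For this four-atom ring we obtain a barrier of 72.2 kcal/mol in electronic energy above the minimum at the reactant end of the path at ωB97M-V/def2-TZVP//B3LYP-D3(BJ)/def2-SVP in the gas phase. The blind forecast of 50.0 kcal/mol for the barrier in electronic energy above the minimum at the reactant end of the path at ωB97M-V/def2-TZVP//B3LYP-D3(BJ)/def2-SVP in the gas phase lies 22.2 kcal/mol under the calculated value.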